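How many ways can this fluorinated diene join this imine, and how high is the barrier on each way?

Let's begin with the drawings. The diene is `F[C:5]([CH:2]=[CH2:8])=[CH2:4]`. The fluorine sits on C5, an inner carbon that also carries the methylene end C4. The other inner carbon, C2, carries the second methylene end, C8. The imine is `CC/[CH:6]=[N:7]/C`. The ethyl group sits on C6, the methyl group sits on N7, and those two atoms share the double bond. Two new bonds must form, one at each end of the diene, and a six-membered ring closes.

The two ends of the diene carry different neighbours, and the imine can line up in two ways. In the para way, drawn as `F[C:5]([CH:2]=[CH2:8])=[CH2:4].CC/[CH:6]=[N:7]/C>>CC[C@@H:6]1[CH2:8][CH:2]=[C:5](F)[CH2:4][N:7]1C`, C8-C6 and C4-N7 form. In the meta way, drawn as `F[C:5]([CH:2]=[CH2:8])=[CH2:4].CC/[CH:6]=[N:7]/C>>CC[C@H:6]1[CH2:4][C:5](F)=[CH:2][CH2:8][N:7]1C`, C4-C6 and C8-N7 form. Either way, C2-C5 rises to a double bond, while C4-C5, C2-C8 and C6-N7 drop to single bonds. Each way then has an exo and an endo path, with the same bonds forming in both. That leaves four paths, and on each of them the reacting atoms form a ring of six atoms at the transition state.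

Three questions are open. How far has each new bond come at each transition state? How high is each barrier? What differs between the transition states?

Two conventions come in here. By bond order is meant the Wiberg bond order in the IAO basis, by charge the IAO charge, at B3LYP-D3(BJ)/def2-SVP. The setting, unless another is named: electronic energy, ωB97M-V/def2-TZVP//B3LYP-D3(BJ)/def2-SVP, the gas phase, with a barrier measured from the separated molecules.

Take the exo para path. There, C8-C6 stands at 32% of its change in bond order at the transition state of the exo para path, and C4-N7 stands at 46% of its change in bond order. For this path the calculation shows a barrier of 26.9 kcal/mol in electronic energy above the separated molecules at ωB97M-V/def2-TZVP//B3LYP-D3(BJ)/def2-SVP in the gas phase on the exo para path.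

Now the exo meta path. Here, C4-C6 stands at 24% of its change in bond order at the transition state of the exo meta path, and C8-N7 stands at 50% of its change in bond order. This path has, as computed, a barrier of 23.6 kcal/mol in electronic energy above the separated molecules at ωB97M-V/def2-TZVP//B3LYP-D3(BJ)/def2-SVP in the gas phase on the exo meta path.

Then the endo meta path. In its optimised structure, C4-C6 stands at 37% of its change in bond order at the transition state of the endo meta path, and C8-N7 stands at 43% of its change in bond order. The calculation assigns it a barrier of 25.9 kcal/mol in electronic energy above the separated molecules at ωB97M-V/def2-TZVP//B3LYP-D3(BJ)/def2-SVP in the gas phase on the endo meta path.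

Then the endo para path. Here, C8-C6 stands at 41% of its change in bond order at the transition state of the endo para path, and C4-N7 stands at 42% of its change in bond order. Computed for this path is a barrier of 30.4 kcal/mol in electronic energy above the separated molecules at ωB97M-V/def2-TZVP//B3LYP-D3(BJ)/def2-SVP in the gas phase on the endo para path.

Now put the paths next to each other, starting with the two meta paths. Going from the exo meta path to the endo meta path raises the barrier in electronic energy above the separated molecules at ωB97M-V/def2-TZVP//B3LYP-D3(BJ)/def2-SVP in the gas phase by 2.3 kcal/mol, from 23.6 kcal/mol to 25.9 kcal/mol. The exo meta path is favoured over the endo meta path, of the paths computed.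

What about the two exo paths? Going from the exo para path to the exo meta path lowers the barrier in electronic energy above the separated molecules at ωB97M-V/def2-TZVP//B3LYP-D3(BJ)/def2-SVP in the gas phase by 3.3 kcal/mol, from 26.9 kcal/mol to 23.6 kcal/mol.

And across the whole set? The lowest barrier in electronic energy above the separated molecules at ωB97M-V/def2-TZVP//B3LYP-D3(BJ)/def2-SVP in the gas phase in the series is 23.6 kcal/mol, on the exo meta path, and the highest barrier in electronic energy above the separated molecules at ωB97M-V/def2-TZVP//B3LYP-D3(BJ)/def2-SVP in the gas phase in the series is 30.4 kcal/mol, on the endo para path.

What about the reaction energies? In rising order of the reaction energy in electronic energy between the separate, relaxed molecules of the two sides at ωB97M-V/def2-TZVP//B3LYP-D3(BJ)/def2-SVP in the gas phase: the endo meta path, -32.6 kcal/mol, and the exo meta path, -32.6 kcal/mol, and the endo para path, -31.7 kcal/mol, and the exo para path, -31.7 kcal/mol, about the same.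

Next, where does each transition state stand on its path? The transition state of the exo para path is early, and the transition state of the exo meta path is early. The transition state of the endo meta path is central, and the transition state of the endo para path is central.

How do the two new bonds stand against each other? At the transition state of the exo meta path, C8-N7 is further along than C4-C6. C4-N7 and C8-C6 are about equally far along at the transition state of the endo para path.

One atom remains to look at, the nitrogen of the imine. In rising order of the charge on N7 at the transition state: the endo meta path, -0.26 e, and the endo para path, -0.26 e, about the same; the exo para path, -0.23 e; the exo meta path, -0.20 e.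

Does the charge on N7 go along with the barrier?

Among the four paths, in every pair that differs in both, except the endo meta path against the exo para path, the lower barrier in electronic energy above the separated molecules at ωB97M-V/def2-TZVP//B3LYP-D3(BJ)/def2-SVP in the gas phase goes with the less negative charge on N7 at the transition state; in one further pair the barrier differs though that charge does not.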